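The forecaster saw only the drawn structures, the list of bonds that change, and the level and medium of the calculation; no energy, no length and no bond order was available to it. The reaction is `O[NH:9]N[CH:1]=[CH2:8]>>O[N-:9]/[NH+]=[CH:1]\[CH3:8]`. In the reactant `[CH2:8]=[CH:1]N[NH:9]O` the nitrogen N9 carries a hydroxy group and the hydrogen H9, and it is joined through a second nitrogen to the vinyl carbon C1, whose partner is the terminal carbon C8. In the product `[CH3:8]/[CH:1]=[NH+]\[N-:9]O` the former H9 stands on C8, the C1-C8 double bond has become a single bond, the middle nitrogen carries a formal positive charge and is doubly bonded to C1, and N9 carries a formal negative charge. The N9-H9 bond breaks and the C8-H9 bond forms within one molecule.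

The forecaster reasoned that the hydrogen would have to bridge two atoms that are not bonded to each other. It expected a bent arrangement at the hydrogen, and it reasoned that this should make the barrier exceed that of a simple proton transfer between two molecules. The forecaster thought that the nitrogen on C1 would push electron density toward C8, and that the hydroxy group would make the departing hydrogen somewhat acidic, so that the cost should be eased a little. The forecaster argued that the formal charges of the product could not be spread onto an acceptor group, so that the product should lie above the reactant. From this the forecaster inferred that the transition state would be late. It expected the new bond to carbon to be close to complete and the bond to nitrogen to be considerably stretched.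

The geometry of the saddle point comes first. The optimised structure has C8-H9 at 1.35 Å at the transition state; the forecast of 1.42 Å for C8-H9 came out 0.07 Å too long, which counts as a hit. The breaking bond starts from N9-H9 at 1.02 Å at the reactant end of the path. At the saddle point the hydrogen is found with N9-H9 at 1.50 Å at the transition state, and the forecast of 1.32 Å for N9-H9 came out 0.18 Å too short.

The height of the climb needs a convention: barriers are counted from the minimum at the reactant end of the path; unless something else is named they are given in electronic energy, in the gas phase, at ωB97M-V/def2-TZVP//B3LYP-D3(BJ)/def2-SVP. The calculation gives a 43.5 kcal/mol barrier in electronic energy above the minimum at the reactant end of the path at ωB97M-V/def2-TZVP//B3LYP-D3(BJ)/def2-SVP in the gas phase. The blind forecast of 40.0 kcal/mol for the barrier in electronic energy above the minimum at the reactant end of the path at ωB97M-V/def2-TZVP//B3LYP-D3(BJ)/def2-SVP in the gas phase came out 3.5 kcal/mol too low.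

How far the two bonds have come is counted in bond orders, and by bond order is meant the Wiberg bond order in the IAO basis, by charge the IAO charge, at B3LYP-D3(BJ)/def2-SVP. On this count C8-H9 has made 57% of its change in bond order at the transition state, and N9-H9 has made 60% of its change in bond order. Regarding the position of the saddle point along the path, the blind forecast that the transition state would be late does not hold: this is a central transition state.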